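`COC(=O)c1ccc(-[n:2]2[n:8][c:6](C)[o:9][c:3]2=O)cc1>>COC(=O)c1ccc([N-:2][N+:8]#[C:6]C)cc1.O=[C:3]=[O:9]`

`C[c:6]1[n:8][n:2](C(F)(F)F)[c:3](=O)[o:9]1>>C[C:6]#[N+:8][N-:2]C(F)(F)F.O=[C:3]=[O:9]`

Each of the two reactions drawn here, read from left to right, is a loss of carbon dioxide from a 1,3,4-oxadiazol-2(3H)-one to a nitrile imine.

What stays the same: the 4-(methoxycarbonyl)phenyl member and the trifluoromethyl member both start from one ring type, five-membered, with two adjacent nitrogens, one oxygen and two carbons. Going round it: N2 is bonded to N8, N8 is double-bonded to C6, C6 is bonded to O9, O9 to C3, and C3 closes back onto N2. C3 carries a carbonyl oxygen outside the ring, and C6 carries a methyl group. Two ring bonds break, C6-O9 and N2-C3, and no new bond forms between atoms that were apart. The ring therefore opens into two fragments. One holds C3, O9 and the carbonyl oxygen; C3-O9 rises to a double bond, and that fragment is carbon dioxide. The other is the nitrile imine: C6 with its methyl group, triple-bonded to N8, which has a formal plus charge, and N2, with a formal minus charge, single-bonded to N8.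

The one change is the group on N2. In the 4-(methoxycarbonyl)phenyl member it is a benzene ring, joined to N2 through a ring carbon, with the ester group para to that carbon. In the trifluoromethyl member it is a carbon bearing three fluorines. In both, the group sits directly on N2, one end of the breaking N2-C3 bond, and stays there in the nitrile imine.

Both levels use one set of geometries, optimised at B3LYP-D3(BJ)/def2-SVP; the barriers are given in electronic energy, in the gas phase; the two barriers have the same kind of zero: the reactant at its lowest located minimum; at 1.0 kcal/mol or less a gap counts as too close to call.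

The 4-(methoxycarbonyl)phenyl member comes to a barrier of 53.5 kcal/mol at B3LYP-D3(BJ)/def2-SVP, the trifluoromethyl member to one of 50.2 kcal/mol, a gap of 3.3 kcal/mol with the trifluoromethyl member as the lower.

For the 4-(methoxycarbonyl)phenyl member the barrier at B3LYP-D3(BJ)/def2-TZVP is 51.0 kcal/mol, for the trifluoromethyl member it is 46.4 kcal/mol; between the two lies a gap of 4.6 kcal/mol, the trifluoromethyl member being the lower.

Set against B3LYP-D3(BJ)/def2-SVP, B3LYP-D3(BJ)/def2-TZVP moves the 4-(methoxycarbonyl)phenyl member's barrier by -2.5 kcal/mol and the trifluoromethyl member's by -3.8 kcal/mol; taken as the trifluoromethyl member's barrier less the 4-(methoxycarbonyl)phenyl member's, the gap is -3.3 kcal/mol at B3LYP-D3(BJ)/def2-SVP and -4.6 kcal/mol at B3LYP-D3(BJ)/def2-TZVP, a move of 1.3 kcal/mol.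

With 86 pairs of 41 reactions of this class counted, the median size of a barrier's move is 2.5 kcal/mol, that of a gap's move 0.1 kcal/mol; 0.4 kcal/mol or less is the move of eight gaps in ten; the order that is called at B3LYP-D3(BJ)/def2-SVP, in 29 pairs, stands at B3LYP-D3(BJ)/def2-TZVP in 26, is turned round in none and is too close to call in 3; the count takes in this pair too.

For a further pair of this class, take the gap at B3LYP-D3(BJ)/def2-SVP as the estimate of the gap at B3LYP-D3(BJ)/def2-TZVP, usually to within 0.4 kcal/mol; a barrier by itself moves by 2.5 kcal/mol in the median, at least twice as far as a gap (0.1 kcal/mol); none of these numbers says how accurate either level is.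

For this pair the gap's move is 1.3 kcal/mol: beyond the 0.4 kcal/mol that covers eight cases of ten; and the order stands: the lower barrier is the trifluoromethyl member's at B3LYP-D3(BJ)/def2-SVP and at B3LYP-D3(BJ)/def2-TZVP.

How often such an estimate holds was counted on some computed cases of the class; for further cases it may hold less often.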